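As drawn in `C=CC[N+:4](=[CH2:3])[O-:7].COC(=O)[CH:8]=[CH2:2]>>C=CC[N:4]1[CH2:3][CH2:2][C@@H:8](C(=O)OC)[O:7]1`, an allyl group sits on N4 of the left-hand molecule, and a methoxycarbonyl group sits on C8 of the right-hand molecule. The step drawn here, read from left to right, is a 1,3-dipolar cycloaddition of a nitrone to an alkene. The nitrone has a positive formal charge on N4, which is double-bonded to the methylene carbon C3 and singly bonded to O7, the atom with the negative formal charge. The alkene is methyl acrylate: its double bond joins C8, which also holds one hydrogen, to the methylene end C2. On the product side, one molecule stands where two stood. C3-C2 forms and joins the two methylene carbons; O7-C8 forms and joins the oxygen to the ester-bearing alkene carbon. The double bond C3-N4 drops to a single bond, and C2-C8 drops to a single bond, and the formal charges on N4 and O7 are gone. N4, C3, C2, C8 and O7 make up a saturated five-membered ring. In that ring C8 is a stereocentre, and the drawing gives it a defined configuration.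

The comparison is of electronic energies in the gas phase; reaction energies are differences between the separate, relaxed molecules of the two sides; one set of geometries, optimised at B3LYP-D3(BJ)/def2-SVP, serves both levels. At B3LYP-D3(BJ)/def2-SVP this step's reaction energy is -30.6 kcal/mol; at B3LYP-D3(BJ)/def2-TZVP it is -23.4 kcal/mol: the reaction energy shifts by +7.2 kcal/mol. In this class, with 482 steps counted, shifts run from +6.2 kcal/mol to +8.4 kcal/mol in eight cases of ten, with a median of +7.3 kcal/mol; among those counted, this step lies inside that span. For a further step of this class, add 7.3 kcal/mol to its reaction energy at B3LYP-D3(BJ)/def2-SVP to estimate the one at B3LYP-D3(BJ)/def2-TZVP, allowing 1.1 kcal/mol, that span's farthest reach from its median; the margin is on the shift between the two levels alone, not on how accurate either level is. On this step: -30.6 kcal/mol plus 7.3 kcal/mol gives -23.3 kcal/mol; the calculation at B3LYP-D3(BJ)/def2-TZVP has -23.4 kcal/mol, 0.1 kcal/mol away, inside the margin.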